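On seeing `N[CH:8]1[CH2:3][NH:5]C(C=O)C1` drawn next to `[H]/[C-:3]=[NH+:5]/C(C=O)C[CH2:8]N`, the forecaster thought of a ring being pulled apart while a hydrogen hops across the gap. The drawn structures say what has to happen. The reactant is a five-membered ring holding one nitrogen, N5, with an amino group on C8 and an aldehyde group on the carbon at the other side of N5. C8-C3 breaks, and the ring is opened by that. C3-H3 breaks and C8-H3 forms, so H3 moves from one carbon to its neighbour. In the product C3 is drawn with a negative formal charge and N5 with a positive one.

The forecaster reasoned that a product with separated charges should sit high in energy. It reasoned that H3 would have to bridge two carbons that are themselves moving apart, and that the electrons would have to be rearranged heavily. The aldehyde group was thought to be too remote to help. The forecaster concluded that the barrier would be very high. The forecaster argued that a climb to such a product should give a transition state that looks like the product. It expected the ring bond to be largely broken there. The new bond from C8 to the hydrogen was expected to be substantially made but still stretched, with H3 still partly shared with C3.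

Now to the optimised saddle point, starting with the ring bond. The opening starts from C8-C3 measuring 1.57 Å at the reactant end of the path, and the saddle point has C8-C3 measuring 2.58 Å at the transition state. On that distance, the forecast of 2.15 Å for C8-C3 is 0.43 Å shorter than the calculated value. The hydrogen comes next. In the computed structure one finds C8-H3 measuring 1.47 Å, against C8-H3 measuring 1.11 Å at the product end of the path. The blind forecast of 1.35 Å for C8-H3 at the transition state is 0.12 Å shorter than the calculated value and counts as a hit. The old bond to H3 is still there as well: C3-H3 at the transition state, 1.23 Å, is shorter than C8-H3, 1.47 Å.

How far has each bond come? A word on terms: by bond order is meant the Wiberg bond order in the IAO basis, by charge the IAO charge, at B3LYP-D3(BJ)/def2-SVP. For the ring bond, C8-C3 stands at 68% of its change in bond order at the transition state. For the two bonds to hydrogen, C8-H3 stands at 35% of its change in bond order, and C3-H3 stands at 34% of its change in bond order. Over the whole set, on average the three forming and breaking bonds stand at 46% of their change in bond order. As to where the saddle point lies on the path, the blind forecast that the transition state would be late does not hold: this is a central transition state.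

That leaves the height of the climb. For the energies, what follows is electronic energy at ωB97M-V/def2-TZVP on geometries from B3LYP-D3(BJ)/def2-SVP in the gas phase wherever nothing else is named, with each barrier counted from the minimum at the reactant end of the path. The calculation gives a 50.5 kcal/mol reaction energy in electronic energy between the minima at the two ends of the path at ωB97M-V/def2-TZVP//B3LYP-D3(BJ)/def2-SVP in the gas phase. The ring opening has to get over a 76.4 kcal/mol barrier in electronic energy above the minimum at the reactant end of the path at ωB97M-V/def2-TZVP//B3LYP-D3(BJ)/def2-SVP in the gas phase. Set against this number, the blind forecast of 72.0 kcal/mol for the barrier in electronic energy above the minimum at the reactant end of the path at ωB97M-V/def2-TZVP//B3LYP-D3(BJ)/def2-SVP in the gas phase lies 4.4 kcal/mol under the calculated value.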